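At the reactant end of the path stand two partners, `C[N-:4][N+:5]#[C:7]C(F)(F)F` and `COC[CH:6]=[CH2:2]`. The molecule `C[N-:4][N+:5]#[C:7]C(F)(F)F` holds a chain of three reacting atoms. N4 carries a methyl group and the formal negative charge. It is bonded to N5, which bears the formal positive charge, and N5 is joined by a triple bond to C7, the carbon that holds the trifluoromethyl group. In `[CH2:2]=[CH:6]COC`, C6 and C2 share a double bond: C2 is a methylene end, and C6 carries the methoxymethyl group.

What must happen to these atoms? The answer can be read off the product, `COC[C@H:6]1[N:4](C)[N:5]=[C:7](C(F)(F)F)[CH2:2]1`. A ring of five atoms has closed there, running from C6 to N4, N5, C7 and C2 and back to C6. Two bonds form, C7-C2 and N4-C6. C2-C6 drops to a single bond. C7-N5 is drawn as a triple bond on the left and as a double bond on the right. The methyl group stays on N4, the trifluoromethyl group on C7 and the methoxymethyl group on C6, and the product as drawn carries no formal charges.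

The step drawn here, read from left to right, is a 1,3-dipolar cycloaddition of a nitrile imine to an alkene.

How wide are the two gaps that are to become bonds, at the low end of the stretch along which the bonds change? Two conventions come in here. For all that comes next, the level is B3LYP-D3(BJ)/def2-SVP in the gas phase and the energies are given in electronic energy, unless something else is named; a barrier is counted from the complex of the two partners. Likewise, the bond orders are of Wiberg's kind, in the IAO basis. The atoms to watch are C7 facing C2 and N4 facing C6. In the calculation, at 1% of the stretch of the path in which the bonds change the electronic energy at B3LYP-D3(BJ)/def2-SVP in the gas phase is 4.1 kcal/mol above the complex of the two partners, with C7-C2 at 2.69 Å (bond order 0.06), N4-C6 at 2.86 Å (0.05).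

What form does the path take: one stage, or several? The computed path settles this directly. The path has a single stage.

Where on that path does the transition state stand? Its place can be given as a share of the stretch. The transition state lies at 31% of the stretch of the path in which the bonds change. There is also a verdict on its character. Judged by how far the bond changes have come, the transition state is early.

How high is that transition state? The climb comes out as a barrier of 6.9 kcal/mol in electronic energy above the complex of the two partners at B3LYP-D3(BJ)/def2-SVP in the gas phase. Beside it stands a barrier of 10.1 kcal/mol in electronic energy above the complex of the two partners at ωB97M-V/def2-TZVP//B3LYP-D3(BJ)/def2-SVP in the gas phase.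

What is there to see in the molecule at the saddle point itself? The same two pairs of atoms are the ones to look at, C7 with C2 and N4 with C6, each now with its distance and its bond order. The optimised path has this for them: at 31% of the stretch of the path in which the bonds change the electronic energy at B3LYP-D3(BJ)/def2-SVP in the gas phase is 6.9 kcal/mol above the complex of the two partners, with C7-C2 at 2.28 Å (bond order 0.25), N4-C6 at 2.57 Å (0.17).

At 31% of that stretch the path is not yet at its end: the energy there lies 72.6 kcal/mol above the minimum at the product end of the path. The step has a -65.7 kcal/mol reaction energy in electronic energy between the minima at the two ends of the path at B3LYP-D3(BJ)/def2-SVP in the gas phase.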